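The ring `CO[c:6]1[cH:4][cH:5][cH:10]c(=O)[o:9]1` carries a methoxy group and its ring oxygen O9 on C6, and C10 stands next to the carbonyl carbon. The partner `CO[C:8]#[CH:1]` has a hydrogen on C1 and a methoxy group on C8. The reaction as drawn is `CO[c:6]1[cH:4][cH:5][cH:10]c(=O)[o:9]1.CO[C:8]#[CH:1]>>CO[C@@:6]12[CH:4]=[CH:5][C@@H:10](C(=O)[O:9]1)[C:8](OC)=[CH:1]2`. Two bonds form, C10-C8 and C6-C1. As drawn, C5-C4 rises to a double bond and C8-C1 drops to a double bond.

What is changed? The trifluoromethyl member has `FC(F)(F)[C:8]#[CH:1]` as its partner. The varied group stands on C8, an atom that gains a bond.

What should this swap do? The forecaster reasoned that the two oxygens on C6 would push density along the chain toward C10. It thought that these donors would outweigh the carbonyl and make the ring an electron-rich diene. Such a diene should react fastest with an alkyne whose empty orbital is low. The forecaster argued that the trifluoromethyl group would lower that orbital and shrink the gap between the orbitals. It reasoned that the methoxy group would raise the alkyne orbitals instead. The forecaster judged that pairing C10 with C8 would suit the methoxy alkyne somewhat and would offset part of its disadvantage. The forecaster expected the trifluoromethyl member to have the lower barrier, and it guessed a figure for the gap between the two.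

Unless something else is named, an energy here is an electronic energy at ωB97M-V/def2-TZVP on geometries from B3LYP-D3(BJ)/def2-SVP in the gas phase, and a barrier is counted from the separated molecules. On the order of the two members: the blind forecast that the trifluoromethyl member would have the lower barrier holds: the barrier in electronic energy above the separated molecules at ωB97M-V/def2-TZVP//B3LYP-D3(BJ)/def2-SVP in the gas phase for the methoxy member, 21.9 kcal/mol, is higher than that for the trifluoromethyl member, 20.2 kcal/mol. The blind forecast of 3.0 kcal/mol for the gap by which the trifluoromethyl member would lie below the other, both barriers taken in electronic energy above the separated molecules at ωB97M-V/def2-TZVP//B3LYP-D3(BJ)/def2-SVP in the gas phase, came out 1.3 kcal/mol too large, which counts as a hit.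

Set member against member, the barrier in electronic energy above the separated molecules at ωB97M-V/def2-TZVP//B3LYP-D3(BJ)/def2-SVP in the gas phase of the methoxy member lies 1.7 kcal/mol above that of the trifluoromethyl member.

Where does each step end? The reaction energy in electronic energy between the separate, relaxed molecules of the two sides at ωB97M-V/def2-TZVP//B3LYP-D3(BJ)/def2-SVP in the gas phase for the trifluoromethyl member, -41.6 kcal/mol, is higher than that for the methoxy member, -46.1 kcal/mol.

Where on the path does each transition state stand? Bond orders are Wiberg bond orders in the IAO basis and charges are IAO charges, at B3LYP-D3(BJ)/def2-SVP. The transition state is early in both members.

Now the two forming bonds. How do C10-C8 and C6-C1 compare in the methoxy member? At the transition state of the methoxy member, C10-C8 and C6-C1 are about equally far along. For the evenness of the bond changes in both members, the synchronicity at the transition state of the trifluoromethyl member, 0.91, is smaller than that at the transition state of the methoxy member, 0.98. The two members are about the same in the mean share of their change in bond order that the two forming bonds have made, the charge on C10 and the charge on C6, all at the transition state.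

That leaves the two alkyne carbons. C8 carries the varied group, and C1 is bonded to C8. On the substituted carbon, the charge on C8 at the transition state of the trifluoromethyl member, -0.09 e, is more negative than that at the transition state of the methoxy member, 0.16 e. On its neighbour, the charge on C1 at the transition state of the trifluoromethyl member, -0.22 e, is more positive than that at the transition state of the methoxy member, -0.37 e.

Does the charge on C1 at the transition state go along with the barrier in this pair?

In this pair the lower barrier in electronic energy above the separated molecules at ωB97M-V/def2-TZVP//B3LYP-D3(BJ)/def2-SVP in the gas phase goes with the less negative charge on C1 at the transition state.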